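Start with the ring of six reacting atoms, and with the step that closes it: `O=C[C:2]([CH:6]=[CH2:1])=[CH2:3].c1ccc([CH:9]=[S:5])cc1>>O=C[C:2]1=[CH:6][CH2:1][C@H:9](c2ccccc2)[S:5][CH2:3]1`. Four of those atoms, C1, C6, C2 and C3, belong to the diene `[CH2:1]=[CH:6][C:2](=[CH2:3])C=O`, which carries the aldehyde group on C2. The other two, C9 and S5, belong to `[S:5]=[CH:9]c1ccccc1`, where C9 carries the phenyl group. The step drawn here, read from left to right, is a hetero-Diels-Alder reaction of a diene with a thiocarbonyl compound.

What has to change? C1-C9 forms and C3-S5 forms. C1-C6 drops to a single bond, C2-C3 drops to a single bond, C9-S5 drops to a single bond, and C6-C2 rises to a double bond. What you end with is `O=CC1=CC[C@H](c2ccccc2)SC1`. The transition state is exo, with phenyl as the reference group.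

So how high is the barrier? And when one saddle point can be quoted in several ways, which number do you mean? In what follows, unless the sentence names something else, read every energy as electronic energy at ωB97M-V/def2-TZVP on geometries from B3LYP-D3(BJ)/def2-SVP in the gas phase and every barrier as measured from the separated molecules.

Take the bare electronic energy first: the step has a barrier that comes to 7.2 kcal/mol in electronic energy above the separated molecules at ωB97M-V/def2-TZVP//B3LYP-D3(BJ)/def2-SVP in the gas phase. What about zero-point energy? With it counted in, you get a barrier that comes to 8.3 kcal/mol in electronic energy with zero-point energy above the separated molecules at ωB97M-V/def2-TZVP//B3LYP-D3(BJ)/def2-SVP in the gas phase. Enthalpy is the next kind, and there the step shows a barrier that comes to 7.8 kcal/mol in enthalpy above the separated molecules at ωB97M-V/def2-TZVP//B3LYP-D3(BJ)/def2-SVP in the gas phase. Now go to free energy, where you find a barrier that comes to 21.4 kcal/mol in free energy (harmonic, 1 atm) above the separated molecules at ωB97M-V/def2-TZVP//B3LYP-D3(BJ)/def2-SVP in the gas phase.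

Then come the soft vibrations. The treatment of low modes after Grimme gives each vibration an entropy between that of a harmonic oscillator and that of a free rotor, closer to the rotor the softer the vibration, while zero-point energy and enthalpy stay harmonic. With it, the step carries a barrier that comes to 22.3 kcal/mol in free energy (low modes after Grimme, 1 atm) above the separated molecules at ωB97M-V/def2-TZVP//B3LYP-D3(BJ)/def2-SVP in the gas phase.

Next, the standard state. In the harmonic treatment you now have a barrier that comes to 19.5 kcal/mol in free energy (harmonic, 1 M) above the separated molecules at ωB97M-V/def2-TZVP//B3LYP-D3(BJ)/def2-SVP in the gas phase. With the low modes treated after Grimme, you have a barrier that comes to 20.4 kcal/mol in free energy (low modes after Grimme, 1 M) above the separated molecules at ωB97M-V/def2-TZVP//B3LYP-D3(BJ)/def2-SVP in the gas phase.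

From where is the barrier counted? Take the other starting point and the step has a barrier that comes to 11.0 kcal/mol in electronic energy above the complex of the two partners at ωB97M-V/def2-TZVP//B3LYP-D3(BJ)/def2-SVP in the gas phase. In free energy, from the same complex, you find a barrier that comes to 14.9 kcal/mol in free energy (harmonic, 1 atm) above the complex of the two partners at ωB97M-V/def2-TZVP//B3LYP-D3(BJ)/def2-SVP in the gas phase.

How far apart do the two zeros lie? Counted from the complex of the two partners the barrier in electronic energy at B3LYP-D3(BJ)/def2-SVP in the gas phase is 5.7 kcal/mol higher than counted from the separated molecules. One caution: in a basis of this size each partner borrows the other's basis functions once the two are close, which lowers the complex and the transition state by a few kcal/mol against the separated molecules (basis-set superposition).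

Where does the step lead? The path shows a reaction energy that comes to -28.7 kcal/mol in electronic energy between the minima at the two ends of the path at B3LYP-D3(BJ)/def2-SVP in the gas phase. The step ends with a reaction energy that comes to -34.2 kcal/mol in electronic energy between the minima at the two ends of the path at ωB97M-V/def2-TZVP//B3LYP-D3(BJ)/def2-SVP in the gas phase.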